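Groups at the reacting atoms, read straight off the drawing `C[C:9]1(C)[CH:3]=[CH:7][CH:4]=[C:1](c2ccc(Cl)cc2)[S:5]1>>C[C:9](C)=[CH:3]/[CH:7]=[CH:4]\[C:1](c1ccc(Cl)cc1)=[S:5]`: C9 carries two methyl groups and C1 carries a para-chlorophenyl group, while S5 carries no substituent at all and sits between those two carbons. As drawn, from left to right, this step is a six-electron ring opening of a 2H-thiopyran, in which the bond from sulfur to the saturated ring carbon breaks, to an open-chain thiocarbonyl compound with a cis middle double bond. The ring of the reactant has six members, one sulfur and five carbons. Walking it from sulfur: S5-C9 is a single bond, C9 is the saturated carbon, C9-C3 is single, C3-C7 double, C7-C4 single, C4-C1 double, and S5-C1 is single. C3, C7 and C4 each bear one hydrogen, and C1 is a vinylic carbon holding both the sulfur and the aryl group. Now the changes. S5-C9 breaks, and the ring is open. S5-C1 rises to a double bond, and S5 is now a terminal thiocarbonyl sulfur. C9-C3 rises to a double bond, with C9 now a dimethyl-substituted alkene end. Along the chain, C7-C4 rises to a double bond, C3-C7 drops to a single bond, and C4-C1 drops to a single bond. In this class one molecule passes through the saddle point; level, geometries and harmonic frequencies: B3LYP-D3(BJ)/def2-SVP, gas phase; both barriers count from the reactant at its lowest located minimum. Vibrations keep half a quantum each even at absolute zero: the zero-point energy; its change on the way to the saddle point goes into the barrier. With zero-point energy the barrier of this step reads 23.2 kcal/mol, in electronic energy 24.6 kcal/mol: they differ by the correction, -1.4 kcal/mol. Among 53 steps of this class the correction runs from -1.5 kcal/mol to -1.2 kcal/mol in four cases of five, with -1.4 kcal/mol as its median; the step told here lies inside that range. Taking 1.4 kcal/mol off the electronic barrier of each of these steps gave the one with zero-point energy to within 0.2 kcal/mol in at least four cases in five: the margin to keep. Here: 23.2 kcal/mol with the median correction, 23.2 kcal/mol by the calculation: 0.0 kcal/mol apart, inside the margin. On the same geometries the more reliable ωB97M-V/def2-TZVP gives this step an electronic barrier of 32.4 kcal/mol.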